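`c1ccc([N+:9](=[CH2:2])[O-:8])cc1.NC(=O)[CH:5]=[CH2:4]`

The question is which bonds change in the step below and how high its barrier stands. Among the reacting atoms as drawn, N9 carries a phenyl group and C5 carries a primary amide group: `c1ccc([N+:9](=[CH2:2])[O-:8])cc1.NC(=O)[CH:5]=[CH2:4]>>NC(=O)[C@H:5]1[O:8][N:9](c2ccccc2)[CH2:2][CH2:4]1`. As drawn, from left to right, this step is a 1,3-dipolar cycloaddition of a nitrone to an alkene.

The nitrone is `[CH2:2]=[N+:9]([O-:8])c1ccccc1`. In it N9 bears the phenyl group and a formal positive charge, O8 bears a formal negative charge, and C2 is a methylene end joined to N9 by a double bond. C2 and O8 are the two ends of this chain of three atoms.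

The alkene is `[CH2:4]=[CH:5]C(N)=O`. Its double bond joins C4, a methylene end, to C5, which carries one hydrogen and the carbonyl carbon of the amide group. The amide nitrogen bears two hydrogens.

Two bonds form. C2-C4 links the two methylene ends, and O8-C5 links the oxygen of the nitrone to the carbon that carries the amide group. C2-N9 drops to a single bond, and C4-C5 drops to a single bond. N9-O8 is drawn as a single bond on both sides of the arrow. The phenyl group and the amide group take part in no bond change as drawn.

The product `NC(=O)[C@@H:5]1[CH2:4][CH2:2][N:9](c2ccccc2)[O:8]1` has a new five-membered ring made of O8, N9, C2, C4 and C5, and it carries no formal charge on N9 or O8. C5 now bears O8, the amide group and one hydrogen, and it is drawn as a stereocentre.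

On geometries from B3LYP-D3(BJ)/def2-SVP throughout: electronic energies in the gas phase, with barriers from the complex of the two partners. The path computed for this step runs through the endo saddle point. Counted from the separated molecules this step's barrier at B3LYP-D3(BJ)/def2-SVP is negative, -1.6 kcal/mol: the two first bind to a complex 12.5 kcal/mol below them, and the saddle point still lies below where they started; so the barriers here count from that complex. The depth of the complex is no sharp number here: in a double-zeta basis close partners borrow each other's basis functions, and that lowers both the complex and the transition state by a few kcal/mol against the separated molecules. 10.9 kcal/mol at B3LYP-D3(BJ)/def2-SVP, 13.0 kcal/mol at B3LYP-D3(BJ)/def2-TZVP: this step's barrier moves by +2.1 kcal/mol between the two. Eight of ten of the 386 steps of its class computed alike show a move between +1.7 kcal/mol and +3.1 kcal/mol, with a median of +2.5 kcal/mol: this step lies inside that span. A next step of this class computed alike: its barrier at B3LYP-D3(BJ)/def2-SVP plus the class's median, give or take 0.8 kcal/mol, is what to expect at B3LYP-D3(BJ)/def2-TZVP: it held in eight of ten or more of these steps. On this step itself 10.9 kcal/mol with the median added gives 13.4 kcal/mol, 0.4 kcal/mol from the 13.0 kcal/mol at B3LYP-D3(BJ)/def2-TZVP: within that allowance; without the median added the miss is 2.1 kcal/mol; this step is one of the 386 steps counted.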